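We begin with what the forecaster could see. It had the two structures, the bonds that change, the level and the medium, and it had no number of the calculation. Let us put on the board what it had: `CC(=O)[N-:2][N+:8](C)=[CH2:7].c1coc([C:6]#[CH:3])n1>>CC(=O)[N:2]1[N:8](C)[CH2:7][CH:3]=[C:6]1c1ncco1`. As drawn, from left to right, this step is a 1,3-dipolar cycloaddition of an azomethine imine to an alkyne. Partner A is `[CH2:7]=[N+:8](C)[N-:2]C(C)=O`, which bears N2, C7 and N8, and partner B is `[CH:3]#[C:6]c1ncco1`, which bears C3 and C6.

Let us walk round the drawing slowly. In partner A, N2 bears the acetyl group and the formal negative charge, N8 bears the methyl group and the formal positive charge, and C7 is the methylene end, doubly bonded to N8. In partner B, C3 is the terminal carbon of the triple bond, and C6 carries the ring with its oxygen and its nitrogen. Going from left to right, C7-C3 forms and N2-C6 forms, so the two partners become one ring that contains N2, N8, C7, C3 and C6. In that ring C7-N8 drops to a single bond and C3-C6 drops to a double bond.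

Now the forecaster's reasoning, from those structures alone. The forecaster reasoned that C7 was the electrophilic end of the dipole and that N2 was its nucleophilic end. It reasoned that the acetyl group would temper the nucleophilicity of N2. The forecaster thought the ring on C6 would be a mild electron acceptor. It mistook C3 for the more nucleophilic alkyne carbon, though an acceptor on C6 makes C3 the more electrophilic one. From that mistaken premise, the forecaster reasoned that C7-C3 would run in front because it joins the supposed best donor and acceptor sites. It expected a clearly shorter C7-C3 contact and a longer N2-C6 contact at the saddle point. The forecaster judged bond formation to be intermediate overall, and it judged the transition state to be central. The forecaster reasoned that the cost of uniting two molecules would push the free-energy barrier up. It expected the acetyl group on N2 to push that barrier up as well.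

Now we turn to the calculation. It locates the saddle point with a single imaginary frequency of 328i cm-1. We look at the new carbon-carbon contact there. The optimised structure has a C7-C3 distance of 2.18 Å at the transition state. The forecast of 2.20 Å for C7-C3 came out 0.02 Å too long, which counts as a hit. At the other end of the forming ring, the same structure has an N2-C6 distance of 2.54 Å. The forecast of 2.60 Å for N2-C6 came out 0.06 Å too long, which counts as a hit. For scale, we set beside these a C7-C3 distance of 1.51 Å at the product end of the path and an N2-C6 distance of 1.42 Å.

How far have the bonds come? For this question, by bond order is meant the Wiberg bond order in the IAO basis, by charge the IAO charge, at B3LYP-D3(BJ)/def2-SVP. The saddle point carries a C7-C3 bond order of 0.32 at the transition state and an N2-C6 bond order of 0.15. Inside the two partners we find a C7-N8 bond order of 1.42 and a C3-C6 bond order of 2.51. C7-C3 has covered 31% of the way to its product bond order, and N2-C6 has covered 14% of the way to its product bond order. The two forming bonds have made 23% of their change in bond order on average. The blind forecast that the transition state would be central does not hold: this is an early transition state.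

What about the sequence of events along the path? Along the path the bonds change in one stage, and along the path C7-C3 changes before N2-C6. Next comes the motion across the saddle point. Of the stretching of the two forming bonds in the imaginary mode, C7-C3 makes up 89%. How much charge has crossed between the partners at this point? Partner A has given up 0.07 e of charge at the transition state, and partner B has taken up 0.07 e of charge at the transition state.

Energies go on the board next, and we fix the convention for them: unless the sentence names something else, read every energy as free energy (low modes after Grimme, 1 M) at ωB97M-V/def2-TZVP on geometries from B3LYP-D3(BJ)/def2-SVP in the gas phase and every barrier as measured from the separated molecules. We start with the frontier orbitals, where the gap from the HOMO of partner A to the LUMO of partner B at B3LYP-D3(BJ)/def2-SVP, 4.7 eV, is smaller than the gap from the HOMO of partner B to the LUMO of partner A at B3LYP-D3(BJ)/def2-SVP, 5.0 eV. What does it cost to bring the two partners into their saddle-point shapes, and what comes back from their contact? The 11.4 kcal/mol of electronic energy to distort partner A, the 7.5 kcal/mol of electronic energy to distort partner B and the electronic interaction energy of -14.5 kcal/mol between them add up to the barrier of 4.4 kcal/mol in electronic energy above the separated molecules at B3LYP-D3(BJ)/def2-SVP in the gas phase. Across the whole step the calculation has a -48.4 kcal/mol reaction energy in free energy (low modes after Grimme, 1 M) between the separate, relaxed molecules of the two sides at ωB97M-V/def2-TZVP//B3LYP-D3(BJ)/def2-SVP in the gas phase. Now the climb in free energy itself. One set of structures, the saddle point and the minima on both sides as optimised at B3LYP-D3(BJ)/def2-SVP, gives a barrier in free energy (low modes after Grimme, 1 M) above the separated molecules in the gas phase of 16.9 kcal/mol at B3LYP-D3(BJ)/def2-SVP, 23.3 kcal/mol at M06-2X/def2-TZVP, 19.1 kcal/mol at PBE0-D3(BJ)/def2-TZVP, 23.2 kcal/mol at ωB97X-D/def2-TZVP and 22.9 kcal/mol at ωB97M-V/def2-TZVP. The blind forecast of 22.0 kcal/mol for the barrier in free energy (low modes after Grimme, 1 M) above the separated molecules at ωB97M-V/def2-TZVP//B3LYP-D3(BJ)/def2-SVP in the gas phase came out 0.9 kcal/mol too low, which counts as a hit.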